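Before any energy, what can the drawing alone tell us? The step as drawn is `CS/[CH:2]=[CH:9]/[CH:4]=[CH2:5].COC(=O)OC[CH:3]=[O:1]>>COC(=O)OC[C@H:3]1[CH2:5][CH:4]=[CH:9][C@@H:2](SC)[O:1]1`. C2 is one end of the diene and carries the methylthio group. C5 is the other end, a plain methylene. C3 is the aldehyde carbon, double-bonded to O1, and next to C3 stands a methylene that bears the methyl carbonate group.

As drawn, from left to right, this step is a hetero-Diels-Alder reaction of a diene with a heterodienophile.

What has to happen to the bonds? Two bonds form: C5-C3 and C2-O1. C4-C9 rises to a double bond. C5-C4 drops to a single bond; C9-C2 drops to a single bond; C3-O1 drops to a single bond. In the product, C3, C5, C4, C9, C2 and O1 make up a ring of six atoms.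

Where do the structures behind the energies come from? The saddle point and the minima on both sides were optimised at B3LYP-D3(BJ)/def2-SVP in gas phase, and every other level is a single point on those geometries. At the saddle point the reacting atoms form a ring of six atoms, and the transition state is endo. A careful reader now has three things to ask. How high is the barrier at the level of the geometry? What do the other levels give? How far apart do those numbers stand?

What follows is electronic energy at B3LYP-D3(BJ)/def2-SVP in the gas phase, with each barrier counted from the separated molecules, wherever nothing else is named.

The calculation finds a 10.9 kcal/mol barrier at B3LYP-D3(BJ)/def2-SVP in the gas phase, in electronic energy, above the separated molecules. A barrier belongs to its level, so the same saddle point has to be examined again. One further level assigns it a 19.4 kcal/mol barrier at M06-2X/def2-TZVP//B3LYP-D3(BJ)/def2-SVP in the gas phase, in electronic energy, above the separated molecules. Another level assigns it a 15.4 kcal/mol barrier at ωB97X-D/def2-SVP//B3LYP-D3(BJ)/def2-SVP in the gas phase, in electronic energy, above the separated molecules.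

The same check is owed to the two ends of the step. What separates the reactants from the product at each level? The geometry's own level yields a reaction energy of -30.1 kcal/mol at B3LYP-D3(BJ)/def2-SVP in the gas phase, in electronic energy, between the separate, relaxed molecules of the two sides. Next comes a reaction energy of -29.8 kcal/mol at M06-2X/def2-TZVP//B3LYP-D3(BJ)/def2-SVP in the gas phase, in electronic energy, between the separate, relaxed molecules of the two sides. The third entry is a reaction energy of -35.1 kcal/mol at ωB97X-D/def2-SVP//B3LYP-D3(BJ)/def2-SVP in the gas phase, in electronic energy, between the separate, relaxed molecules of the two sides.

One question remains for the barrier: what separates each level from the level of the geometry, and in which direction? Going from B3LYP-D3(BJ)/def2-SVP to M06-2X/def2-TZVP//B3LYP-D3(BJ)/def2-SVP, in electronic energy in the gas phase, raises the barrier, counted from the separated molecules, by 8.5 kcal/mol. For the remaining level, going from B3LYP-D3(BJ)/def2-SVP to ωB97X-D/def2-SVP//B3LYP-D3(BJ)/def2-SVP, in electronic energy in the gas phase, raises the barrier, counted from the separated molecules, by 4.5 kcal/mol.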